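`COc1cccc[c:9]1[O:8][C:6](SC)=[S:5]>>COc1cccc[c:9]1[S:5][C:6](SC)=[O:8]`

`CS[C:6](=[S:5])[O:8][c:9]1ccccc1C1OCCO1>>CS[C:6]([S:5][c:9]1ccccc1C1OCCO1)=[O:8]`

As drawn, from left to right, either reaction is a 1,3 shift of an aryl group from oxygen to sulfur in O-aryl thiono compounds.

One swap separates the two: the ring carbon right next to C9 bears a methoxy group in the methoxy member and a 1,3-dioxolan-2-yl group in the 1,3-dioxolan-2-yl member. That carbon gains and loses no bond, so the swapped group sits one atom off the reacting centre. The methoxy group is attached through its oxygen. The 1,3-dioxolan-2-yl group is a saturated five-membered ring of three carbons and two oxygens, attached through the carbon between those two oxygens.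

Everything else in the drawings is identical. Each reactant is a benzene ring whose carbon C9 bears O8. O8 links C9 to the thiocarbonyl carbon C6, and C6 carries S5 as its double-bonded sulfur plus a methylsulfanyl group.

The same bonds change in both members. C9-S5 forms and C9-O8 breaks, so the aryl ring ends up on S5. O8-C6 rises to a double bond, and C6-S5 drops to a single bond. The methylsulfanyl group stays on C6 and takes no part in these changes.

In each product, C6 is a carbonyl carbon double-bonded to O8. It has two sulfurs on it: S5, which links it to C9, and the sulfur of the methylsulfanyl group.

All barriers here come from one level, B3LYP-D3(BJ)/def2-SVP, in the gas phase; both members' barriers are counted from the reactant at its lowest located minimum; which barrier is the lower is said only for gaps over 1.0 kcal/mol; no structure is optimised anew for the other kind of energy: geometries and harmonic frequencies are those of B3LYP-D3(BJ)/def2-SVP; 298.15 K and 1 atm, ideal gas, are the conditions of the free energies.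

The methoxy member comes to a barrier of 41.5 kcal/mol in electronic energy, the 1,3-dioxolan-2-yl member to one of 40.7 kcal/mol, a gap of 0.8 kcal/mol: too close to call.

In free energy one finds a barrier of 40.6 kcal/mol for the methoxy member and of 39.1 kcal/mol for the 1,3-dioxolan-2-yl member; the gap is 1.5 kcal/mol, and the lower barrier is the 1,3-dioxolan-2-yl member's.

The methoxy member's barrier moves by -0.9 kcal/mol from electronic energy to free energy, the 1,3-dioxolan-2-yl member's by -1.6 kcal/mol; the 1,3-dioxolan-2-yl member's barrier less the methoxy member's makes a gap of -0.8 kcal/mol before the change and of -1.5 kcal/mol after, a move of 0.7 kcal/mol.

Across 160 counted pairs of 145 reactions in this class, a gap moves by 0.3 kcal/mol in the median where a barrier moves by 1.4 kcal/mol (sizes alone), and by 0.5 kcal/mol or less in eight pairs of ten; the order that is called in electronic energy, in 41 pairs, stands in free energy in 29, is turned round in none and is too close to call in 12; this pair is one of those counted.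

If a further pair of this class is in question, what the gap is in electronic energy serves as the estimate in free energy, and eight of ten stay within 0.5 kcal/mol of that; against a gap's 0.3 kcal/mol, a barrier's own median move is 1.4 kcal/mol: twice as much or more; what is counted is what the change of the kind of energy does to a pair's gap, not the error of the harmonic treatment.

With 0.7 kcal/mol, the move of this pair's gap lies beyond the allowance of 0.5 kcal/mol; and an order that cannot be called in electronic energy is called in free energy: the lower barrier is the 1,3-dioxolan-2-yl member's.

How often such an estimate holds was counted on some computed cases of the class; for further cases it may hold less often.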